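A: The step as drawn: `c1c(c([c:9]cc1S(=O)(N1CCN(CC1)c1nc(C)c(C(OCC)=O)c(n1)-c1ccccc1)=O)N(C[CH:2]=[CH2:8])C(C)=O)OC>>O(C(=O)c1c(C)nc(nc1-c1ccccc1)N1CCN(CC1)S(=O)(=O)c1cc(OC)c2[c:9](c1)[C@@H:2](CN2C(C)=O)[CH2:8])CC`. C9 is a ring carbon with an open valence and no hydrogen. One of its ring neighbours bears a nitrogen, and that nitrogen carries an acetyl group and the allyl group. The next ring carbon beyond bears a methoxy group, and the sulfonyl group stands meta to C9.

B: And the allyl group?

A: C2 is its inner alkene carbon, one methylene away from the nitrogen. C8 is the terminal methylene.

B: Which bonds change?

A: C2-C9 forms. C8-C2 turns into a single bond. In the product, C8 is a methylene carbon outside the new ring, and it holds the open valence.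

B: So what kind of step is this?

A: The step is a closure of a five-membered ring by an aryl radical on an allyl group.

B: How far apart are C2 and C9 in the transition state, and how far has C8-C2 stretched there?

A: The optimised structure has a C2-C9 distance of 2.32 Å at the saddle, with C8-C2 of length 1.34 Å in the transition structure.

B: And in the structures on either side of it?

A: The calculation yields a C8-C2 distance of 1.32 Å at the reactant end and C8-C2 at 1.48 Å at the end of the path, beside C2-C9 of length 1.52 Å in the path's last minimum.

B: What is the barrier?

A: For the energies, numbers mean gas-phase free energy (1 atm, 298 K, Grimme's treatment of low modes), counted from the reactant-side minimum. Behind both energies and geometries stands OrbMol v2, a neural network potential. In the calculation, this step has a 3.0 kcal/mol barrier. The path began from one initial conformer.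

B: Where does the step finish?

A: It comes out with a reaction energy that comes to -33.3 kcal/mol between the minima at either end. The potential approximates ωB97M-V in def2-TZVPD.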